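In `CC[C:8](=[CH2:7])[CH:9]=[O:1].C1C[CH:5]=[CH:4]O1>>CC[C:8]1=[CH:9][O:1][C@H:4]2OCC[C@H:5]2[CH2:7]1` the bonds to be made are C7-C5 and O1-C4. As drawn, from left to right, this step is a hetero-Diels-Alder reaction of a heterodiene with an alkene.

What are the two molecules? `[CH2:7]=[C:8]([CH:9]=[O:1])CC` is an aldehyde. C9 carries one hydrogen and the double bond to O1, and it is joined to C8. C8 carries an ethyl group and a double bond to C7, a methylene end. The four atoms O1, C9, C8 and C7 thus form an open chain with a double bond at each end and a single bond, C8-C9, in the middle. `[CH:5]1=[CH:4]OCC1` is a ring of five atoms: one oxygen, two methylene carbons, and C4 and C5, joined by a double bond. Each of these two carries one hydrogen. C4 is bonded to the ring oxygen, and C5 to a ring methylene carbon.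

Which end meets which? C7, the methylene end of the chain, meets C5, and O1, the other end, meets C4, the carbon that already bears the ring oxygen.

What happens to the bonds already there? C5-C4 drops to a single bond. In the chain, C9-O1 and C7-C8 each drop to a single bond, and C8-C9 rises to a double bond. At the saddle point the reacting atoms form a ring of six atoms, and the transition state is endo.

What is new in `CC[C:8]1=[CH:9][O:1][C@H:4]2OCC[C@H:5]2[CH2:7]1`? A six-membered ring containing O1 now shares the C4-C5 edge with the five-membered ring. C4 bears two oxygens and one hydrogen. C5 bears C7 and one hydrogen. C7 is a methylene link, and C9 bears O1 and one hydrogen. The ethyl group remains on C8.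

Counted from the separated molecules: electronic energies, gas phase, geometries from B3LYP-D3(BJ)/def2-SVP throughout. This step's barrier is 21.2 kcal/mol at M06-2X/def2-TZVP and 21.2 kcal/mol at ωB97M-V/def2-TZVP: it moves by 0.0 kcal/mol. Eight of ten of the 153 steps of its class computed alike show a move between 0.0 kcal/mol and +0.8 kcal/mol, with a median of +0.4 kcal/mol: this step lies at the lower edge of that span. A small median move, +0.4 kcal/mol: on a next step of this class computed alike allow for 0.4 kcal/mol around the barrier at M06-2X/def2-TZVP with the median added: so near the sum came to the barrier at ωB97M-V/def2-TZVP in eight of ten or more of these steps. This step's own sum, 21.6 kcal/mol, misses its barrier at ωB97M-V/def2-TZVP by 0.4 kcal/mol: within the allowance.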